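`CO[B:5](OC)[CH2:4][CH:7]=[CH2:1].FC(F)C[CH:3]=[O:8]`

Boron B5 in `CO[B:5](OC)[CH2:4][CH:7]=[CH2:1]` carries two methoxy groups and an allyl chain, bound through its methylene carbon C4; next to C4 stands C7, which bears one hydrogen and is double-bonded to the terminal methylene carbon C1. The partner `FC(F)C[CH:3]=[O:8]` is an aldehyde: its carbon C3 bears one hydrogen, is double-bonded to O8, and is joined to a methylene group that leads on to a carbon with two fluorine atoms and one hydrogen. The product as drawn is `CO[B:5](OC)[O:8][C@@H:3](CC(F)F)[CH2:1][CH:7]=[CH2:4]`. The step drawn here, read from left to right, is an allylboration of an aldehyde. Two bonds form and one breaks, and three others change their order. The new bond C1-C3 links the end of the allyl chain that carries no boron to the aldehyde carbon. The new bond B5-O8 links boron to the aldehyde oxygen. C4-B5 breaks, and the chain leaves boron. C7-C4 rises to a double bond and C1-C7 drops to a single bond, and O8-C3 drops to a single bond as well. The ring of the reacting atoms at the saddle point has six members, B5, C4, C7, C1, C3 and O8, and the shape of a chair. In the product, C3 bears O8, C1, one hydrogen and a difluoroethyl group, four different groups, and is a stereocentre; B5 bears three oxygen atoms; and the chain on C3 ends in the terminal methylene carbon C4. Gas phase, electronic energies, barriers from the complex of the two partners; the geometries come from B3LYP-D3(BJ)/def2-SVP. From the separated molecules this step's barrier at B3LYP-D3(BJ)/def2-SVP reads 0.5 kcal/mol; they first bind to a complex 11.9 kcal/mol below them, and from that complex the barriers here are counted. One caution: in a basis of this size each partner borrows the other's basis functions once the two are close, which lowers the complex and the transition state by a few kcal/mol against the separated molecules (basis-set superposition). This step's barrier is 12.4 kcal/mol at B3LYP-D3(BJ)/def2-SVP and 14.2 kcal/mol at B3LYP-D3(BJ)/def2-TZVP: it moves by +1.8 kcal/mol. Eight of ten of the 112 steps of its class computed alike show a move between +2.5 kcal/mol and +3.6 kcal/mol, with a median of +3.2 kcal/mol: this step lies under the lower end of that span. What to allow for on a next step of this class computed alike: 0.7 kcal/mol around the barrier at B3LYP-D3(BJ)/def2-SVP with the class's median added, as in eight of ten or more of these steps. On this step itself 12.4 kcal/mol with the median added gives 15.6 kcal/mol, 1.4 kcal/mol from the 14.2 kcal/mol at B3LYP-D3(BJ)/def2-TZVP: outside that allowance; taken as it is, the barrier at B3LYP-D3(BJ)/def2-SVP misses that at B3LYP-D3(BJ)/def2-TZVP by 1.8 kcal/mol; this step is one of the 112 steps counted.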